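`C[Si](C)(C)O[C:7]1=[C:8](C#N)[C@@H:4]2O[C@H:3]1[CH:9]=[CH:6]2`

I look at the drawing. C7 carries a trimethylsiloxy group through oxygen. C8 carries the cyano group. C7 and C8 are joined by a double bond. C8 is tied to C4, and C7 is tied to C3. C3 and C4 share a bridging oxygen. C6 sits on C4 and C9 sits on C3, and C6 and C9 share the other ring double bond.

The step, as drawn: `C[Si](C)(C)O[C:7]1=[C:8](C#N)[C@@H:4]2O[C@H:3]1[CH:9]=[CH:6]2>>C[Si](C)(C)O[C:7]#[C:8]C#N.o1[cH:4][cH:6][cH:9][cH:3]1`. The step drawn here, read from left to right, is a retro-Diels-Alder loss of an alkyne from a 7-oxanorbornadiene to a furan. Two bonds break, C4-C8 and C3-C7. I read that straight off the drawing, and I commit to it. On the right stand furan and an alkyne with the siloxy group on C7 and the cyano group on C8. The oxygen stays bonded to C3 and C4 on both sides of the arrow.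

From these structures one would expect the two breaks to be unequal. The forecaster reasoned that C4-C8 should stretch first, since C8 could hold negative character with the cyano group. C4 would take positive character beside the bridging oxygen. A break at C3-C7 first would put negative character on the carbon with the siloxy group, and that should be unfavourable. The forecaster expected one concerted stage through a single saddle. The forecaster reasoned that both bonds must lengthen before the furan ring pays off, so the transition state should sit in the middle of the path. The barrier should lie in the range typical of oxygen-bridged bicycles.

I move on to the calculation. What follows is electronic energy at B3LYP-D3(BJ)/def2-SVP in the gas phase wherever nothing else is named, with each barrier counted from the minimum at the reactant end of the path. For the bonds, the bond orders are of Wiberg's kind, in the IAO basis.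

I watch C4-C8 and C3-C7 now. At 4% of the stretch of the path in which the bonds change the electronic energy at B3LYP-D3(BJ)/def2-SVP in the gas phase is 11.2 kcal/mol above the minimum at the reactant end of the path, with C4-C8 at 1.76 Å (bond order 0.82), C3-C7 at 1.56 Å (0.91).

Where does the transition state lie? The transition state comes at 58% of the stretch of the path in which the bonds change. C4-C8 and C3-C7 are still my two bonds there. At 58% of the stretch of the path in which the bonds change the electronic energy at B3LYP-D3(BJ)/def2-SVP in the gas phase is 37.0 kcal/mol above the minimum at the reactant end of the path, with C4-C8 at 2.54 Å (bond order 0.21), C3-C7 at 1.91 Å (0.48).

Do C4-C8 and C3-C7 change together or one after the other? C4-C8 reaches half of its change at 35% of the stretch of the path in which the bonds change. C3-C7 reaches half of its change at 59% of that stretch. C4-C8 is further along than C3-C7 at the transition state. The blind forecast that C4-C8 would change before C3-C7 along the path holds: along the path C4-C8 changes before C3-C7.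

Now the course of the bond changes. On its shape, the forecast that the path would run in one stage holds: along the path the bonds change in one stage. The blind forecast that the transition state would be central does not hold: judged by how far the bond changes have come at the transition state, 63% on average (under 40% early, over 60% late), the transition state is late; the per cent of the stretch says where it lies on the way, which is another measure.

How high is the climb? The calculation gives a barrier in electronic energy above the minimum at the reactant end of the path at ωB97M-V/def2-TZVP//B3LYP-D3(BJ)/def2-SVP in the gas phase that comes to 45.0 kcal/mol, and beside it stands a barrier in electronic energy above the minimum at the reactant end of the path at B3LYP-D3(BJ)/def2-SVP in the gas phase that comes to 37.0 kcal/mol. The blind forecast of 31.0 kcal/mol for the barrier in electronic energy above the minimum at the reactant end of the path at B3LYP-D3(BJ)/def2-SVP in the gas phase was 6.0 kcal/mol too low.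

At 58% of the stretch of the path in which the bonds change the path is not yet at its end: the energy there lies 24.6 kcal/mol above the minimum at the product end of the path. The step as a whole has a reaction energy in electronic energy between the minima at the two ends of the path at B3LYP-D3(BJ)/def2-SVP in the gas phase that comes to 12.4 kcal/mol.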